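Notes to self on the methyl shift in `C[N:5](CN)[O:8][CH3:1]>>C[N+:5](CN)([O-:8])[CH3:1]`, forecast against calculation.

What the forecaster could see: the two drawn structures, the list of bonds that change, the method and the medium. What it could not see: any energy, any length, any bond order or charge from the calculation. The reactant `[CH3:1][O:8][N:5](C)CN` carries a methoxy group on N5, along with a methyl group and an aminomethyl group. In the product `C[N+:5]([CH3:1])([O-:8])CN` the methyl carbon C1 sits on N5, which is now drawn with a formal positive charge, and O8 is drawn with a formal negative charge. The nitrogen-oxygen link is there on both sides. The changes are C1-N5, which forms, and C1-O8, which breaks. C1 moves from one atom to its direct neighbour.

The reasoning of the forecast, kept short. The forecaster pictured C1 passing through a three-membered arrangement, partly bonded to both heteroatoms. It reasoned that a neutral molecule going to a charge-separated one should cost energy when no surroundings are there to help. The forecaster argued that a methyl group should migrate poorly because it has no pi system to spread the partial bonds over. The forecaster thought the lone pairs on N5 and O8 would overlap awkwardly with a nearly planar migrating carbon. The two other groups on N5 were expected to be mostly spectators. The forecaster judged that the amino group of the aminomethyl arm would pull some electron density from N5, and that this should push the barrier up somewhat. From all this it expected a barrier well above that of ordinary polar substitutions.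

On geometry, the forecaster reasoned that both partial bonds should be stretched to a like degree. It expected the bond to nitrogen to be the longer of the two, because it thought the carbon would still lean toward its origin. On the look of the transition state, the forecaster concluded that the near symmetry of the two partial bonds should make it central.

Now the calculation, item by item, geometry to begin with. For reference, the optimised structures have a C1-O8 distance of 1.41 Å at the reactant end of the path and a C1-N5 distance of 1.49 Å at the product end of the path. At the saddle point the new bond shows a C1-N5 distance of 1.76 Å at the transition state. The forecast of 2.02 Å for C1-N5 came out 0.26 Å too long. The bond to oxygen comes with a C1-O8 distance of 1.86 Å. On that length, the forecast of 1.92 Å for C1-O8 came out 0.06 Å too long, which counts as a hit. The guess that the bond to nitrogen would be the longer of the two did not hold.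

Next the energy, and the convention needs writing down once: what follows is electronic energy at ωB97M-V/def2-TZVP on geometries from B3LYP-D3(BJ)/def2-SVP in the gas phase wherever nothing else is named, with each barrier counted from the minimum at the reactant end of the path. The climb from `CON(C)CN` comes out as a 71.4 kcal/mol barrier in electronic energy above the minimum at the reactant end of the path at ωB97M-V/def2-TZVP//B3LYP-D3(BJ)/def2-SVP in the gas phase. The blind forecast of 58.0 kcal/mol for the barrier in electronic energy above the minimum at the reactant end of the path at ωB97M-V/def2-TZVP//B3LYP-D3(BJ)/def2-SVP in the gas phase came out 13.4 kcal/mol too low. For completeness, the two ends of the path are linked by a reaction energy in electronic energy between the minima at the two ends of the path at ωB97M-V/def2-TZVP//B3LYP-D3(BJ)/def2-SVP in the gas phase that comes to 8.6 kcal/mol.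

How far along are the bonds at the top? A word on definitions: the charges are IAO charges and the bond orders are of Wiberg's kind, in the IAO basis, at B3LYP-D3(BJ)/def2-SVP. The saddle point has C1-N5 with a bond order of 0.54 at the transition state and C1-O8 with a bond order of 0.41. In terms of progress, C1-N5 has made 57% of its change in bond order, and C1-O8 has made 62% of its change in bond order. Averaged, the two forming and breaking bonds have made 59% of their change in bond order on average. Also worth noting that along the path the bonds change in one stage. The charge on oxygen goes from -0.33 e on O8 at the reactant end of the path to -0.58 e on O8 at the transition state. Nitrogen goes from -0.10 e on N5 at the reactant end of the path to 0.07 e on N5 at the transition state. The migrating carbon has -0.16 e on C1 at the reactant end of the path and -0.14 e on C1 at the transition state. That leaves the position of the transition state: the blind forecast that the transition state would be central holds: this is a central transition state.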